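`Cl[C:4]#[N+:3][O-:2].CO/[CH:6]=[CH:9]\C`

Which bonds have to be made, and which bonds change, when C4 and O2 of one molecule meet C9 and C6 of the other in `Cl[C:4]#[N+:3][O-:2].CO/[CH:6]=[CH:9]\C>>CO[C@@H:6]1[O:2][N:3]=[C:4](Cl)[C@@H:9]1C`?

The step drawn here, read from left to right, is a 1,3-dipolar cycloaddition of a nitrile oxide to an alkene.

Two bonds form: C4-C9 and O2-C6. Each joins one molecule to the other. C4-N3, drawn as a triple bond, drops to a double bond, and C9-C6, drawn as a double bond, drops to a single bond. O2-N3 is drawn as a single bond on both sides of the arrow. No bond is drawn as breaking, and every atom of both molecules stays in the product.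

What does the first molecule bring? The nitrile oxide `Cl[C:4]#[N+:3][O-:2]` is a chain of chlorine, C4, N3 and O2. Chlorine stands on C4, the triple bond joins C4 to N3, and the formal charges are plus on N3 and minus on O2.

What does the second molecule bring? In the alkene `CO/[CH:6]=[CH:9]\C`, a methoxy group stands on C6 and a methyl group on C9. Each of these two carbons carries one hydrogen, and the double bond is drawn with the two groups on the same side.

Which ends are paired? The chlorine-bearing carbon C4 bonds to the methyl-bearing carbon C9, and O2 bonds to the methoxy-bearing carbon C6.

What is new in the product? `CO[C@@H:6]1[O:2][N:3]=[C:4](Cl)[C@@H:9]1C` holds a five-membered ring of O2, N3, C4, C9 and C6, and it carries no formal charges. C4 bears chlorine and C9, C6 bears O2, the methoxy group and a hydrogen, and C9 bears the methyl group and a hydrogen. C6 and C9 are drawn as stereocentres.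

On geometries from B3LYP-D3(BJ)/def2-SVP throughout: electronic energies in the gas phase, with barriers from the complex of the two partners. The two molecules first bind to a complex that lies 2.4 kcal/mol below them at B3LYP/def2-SVP; from the separated molecules the saddle point stands at 6.9 kcal/mol: the barriers here count from the complex, where the climb starts. Keep basis-set superposition in mind: with a double-zeta basis, partners that sit close use each other's basis functions, so the complex and the saddle point both come out a few kcal/mol too low relative to the separated molecules.

From B3LYP/def2-SVP to B3LYP-D3(BJ)/def2-SVP this step's barrier goes from 9.3 kcal/mol to 7.7 kcal/mol: by -1.6 kcal/mol. For that change the class's median is -2.3 kcal/mol over 1,474 steps computed alike; eight of ten lie between -3.4 kcal/mol and -1.2 kcal/mol; this step lies inside that span. For a next step of this class computed alike: add the class's median to the barrier at B3LYP/def2-SVP and allow for 1.1 kcal/mol: in eight of ten or more of these steps the sum lay that near the barrier at B3LYP-D3(BJ)/def2-SVP. This step's own sum, 7.0 kcal/mol, misses its barrier at B3LYP-D3(BJ)/def2-SVP by 0.7 kcal/mol: within the allowance; taken as it is, the barrier at B3LYP/def2-SVP misses that at B3LYP-D3(BJ)/def2-SVP by 1.6 kcal/mol; this step is one of the 1,474 steps counted.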